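`C[C:3](C)=[C:7]=O.O=[C:4]=[CH:8]C(F)(F)F`

What changes in this ring closure when the 2-thienyl group on C8 is swapped for a trifluoromethyl group?

Let us sharpen that: how far does a swap on C8 reach, into the barrier and into the new bonds at the transition state? Here is the reaction as drawn for the trifluoromethyl member: `C[C:3](C)=[C:7]=O.O=[C:4]=[CH:8]C(F)(F)F>>C[C:3]1(C)[C:7](=O)[C@@H:8](C(F)(F)F)[C:4]1=O`. The partner `C[C:3](C)=[C:7]=O` stays the same in the pair, and the other partner is `O=[C:4]=[CH:8]C(F)(F)F` in this member and `O=[C:4]=[CH:8]c1cccs1` in the 2-thienyl member. Two bonds form, C3-C4 and C7-C8. The product `C[C:3]1(C)[C:7](=O)[CH:8](C(F)(F)F)[C:4]1=O` holds a four-membered ring. The varied group sits directly on C8, an atom that gains a bond in this step.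

Take the height of the barrier. what follows is electronic energy at ωB97M-V/def2-TZVP on geometries from B3LYP-D3(BJ)/def2-SVP in the gas phase wherever nothing else is named, with each barrier counted from the separated molecules. In the calculation, going from the 2-thienyl member to the trifluoromethyl member raises the barrier in electronic energy above the separated molecules at ωB97M-V/def2-TZVP//B3LYP-D3(BJ)/def2-SVP in the gas phase by 2.4 kcal/mol, from 9.5 kcal/mol to 11.9 kcal/mol.

Now to the two transition states. Take C7-C8, the new bond at the atom carrying the group. How long is it in each optimised structure? Here C7-C8 at the transition state of the trifluoromethyl member, 2.55 Å, is shorter than that bond at the transition state of the 2-thienyl member, 2.80 Å. And how far has it come? For that question, by bond order is meant the Wiberg bond order in the IAO basis, at B3LYP-D3(BJ)/def2-SVP. The share of its change in bond order that C7-C8 has made at the transition state of the 2-thienyl member, 6%, is smaller than that at the transition state of the trifluoromethyl member, 17%.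

Then comes C3-C4, the new bond at C4, the neighbour of C8. How do its length and progress compare? C3-C4 at the transition state of the 2-thienyl member, 1.82 Å, is longer than that bond at the transition state of the trifluoromethyl member, 1.69 Å, and the share of its change in bond order that C3-C4 has made at the transition state of the trifluoromethyl member, 75%, is larger than that at the transition state of the 2-thienyl member, 60%.

Which of the two new bonds has come further within each member? C3-C4 is further along than C7-C8 at the transition state of the 2-thienyl member, and C3-C4 is further along than C7-C8 at the transition state of the trifluoromethyl member. Placing each saddle point on its path, the transition state of the 2-thienyl member is early, and the transition state of the trifluoromethyl member is central.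

Where does each path end? At the products, the reaction energy in electronic energy between the separate, relaxed molecules of the two sides at ωB97M-V/def2-TZVP//B3LYP-D3(BJ)/def2-SVP in the gas phase for the trifluoromethyl member, -29.1 kcal/mol, is higher than that for the 2-thienyl member, -30.2 kcal/mol.

Does the barrier go with the C7-C8 distance at the transition state in this pair?

In this pair the lower barrier in electronic energy above the separated molecules at ωB97M-V/def2-TZVP//B3LYP-D3(BJ)/def2-SVP in the gas phase goes with the longer C7-C8 distance at the transition state.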